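The bonds to be made in `CC[c:4]1nc[cH:7][n:9][n:2]1.Clc1cccc([C:8]#[CH:6])c1>>CC[c:4]1nc[cH:7][c:8](-c2cccc(Cl)c2)[cH:6]1.[N:9]#[N:2]` are C4-C6 and C7-C8, and the bonds to be broken are C4-N2 and N9-C7. C4 carries the ethyl group, and C7 is the ring carbon bonded to N9. In the alkyne, C8 carries the chlorophenyl ring and C6 carries hydrogen. The new bonds therefore join C4 to the hydrogen-bearing alkyne carbon and C7 to the aryl-bearing one. N2 and N9 are neighbours in the starting ring, and they leave as `N#N`. The starting ring has six atoms, three of them nitrogen; the product ring also has six atoms, one of them nitrogen. As drawn, from left to right, this step is a Diels-Alder reaction of a triazine or pyridazine with an alkyne in which dinitrogen leaves in the same kinetic step. From the saddle point the path followed at this level leads down to the aromatic ring and dinitrogen and passes the bicyclic adduct's geometry without stopping at a minimum. How high is the saddle point of this step? How does that height depend on the kind of energy quoted for it? Where does the path end?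

For the height, energies are given in electronic energy at ωB97M-V/def2-TZVP//B3LYP-D3(BJ)/def2-SVP in the gas phase and a barrier is counted from the separated molecules, unless something else is named. The starting figure for this saddle point is a barrier that comes to 23.2 kcal/mol above the separated molecules, in electronic energy at ωB97M-V/def2-TZVP//B3LYP-D3(BJ)/def2-SVP in the gas phase. Zero-point energy comes next, with a barrier that comes to 23.8 kcal/mol above the separated molecules, in electronic energy with zero-point energy at ωB97M-V/def2-TZVP//B3LYP-D3(BJ)/def2-SVP in the gas phase. Seen as a shift, going from electronic energy to electronic energy with zero-point energy at B3LYP-D3(BJ)/def2-SVP in the gas phase moves the barrier, counted from the separated molecules, by 0.6 kcal/mol: the two values count as about the same. Enthalpy is the following kind of energy, and the saddle point then stands at a barrier that comes to 23.3 kcal/mol above the separated molecules, in enthalpy at ωB97M-V/def2-TZVP//B3LYP-D3(BJ)/def2-SVP in the gas phase. The matching shift is that going from electronic energy to enthalpy at B3LYP-D3(BJ)/def2-SVP in the gas phase moves the barrier, counted from the separated molecules, by 0.1 kcal/mol: the two values count as about the same. The free energy of the same saddle point gives a barrier that comes to 37.2 kcal/mol above the separated molecules, in free energy (harmonic, 1 atm) at ωB97M-V/def2-TZVP//B3LYP-D3(BJ)/def2-SVP in the gas phase. As a shift, going from electronic energy to free energy (harmonic, 1 atm) at B3LYP-D3(BJ)/def2-SVP in the gas phase raises the barrier, counted from the separated molecules, by 14.0 kcal/mol. The treatment of the low modes is a further choice, and it leads to a barrier that comes to 38.1 kcal/mol above the separated molecules, in free energy (low modes after Grimme, 1 atm) at ωB97M-V/def2-TZVP//B3LYP-D3(BJ)/def2-SVP in the gas phase. Here too the shift can be stated: going from electronic energy to free energy (low modes after Grimme, 1 atm) at B3LYP-D3(BJ)/def2-SVP in the gas phase raises the barrier, counted from the separated molecules, by 14.9 kcal/mol.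

The standard state of a free energy for dissolved species is the fixed reference concentration at which each species is taken to be present. With that reference, the harmonic treatment gives a barrier that comes to 35.3 kcal/mol above the separated molecules, in free energy (harmonic, 1 M) at ωB97M-V/def2-TZVP//B3LYP-D3(BJ)/def2-SVP in the gas phase. The same reference with the Grimme treatment of the low modes gives a barrier that comes to 36.2 kcal/mol above the separated molecules, in free energy (low modes after Grimme, 1 M) at ωB97M-V/def2-TZVP//B3LYP-D3(BJ)/def2-SVP in the gas phase.

There remains the question of where the step leads. The path shows a reaction energy of -97.4 kcal/mol between the minima at the two ends of the path, in electronic energy at ωB97M-V/def2-TZVP//B3LYP-D3(BJ)/def2-SVP in the gas phase. The path also shows a reaction energy of -93.7 kcal/mol between the minima at the two ends of the path, in electronic energy at B3LYP-D3(BJ)/def2-SVP in the gas phase.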